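`FC(F)(F)c1cccc([C:2]#[N+:5][O-:9])c1.[CH:6]#[CH:4]`

We begin with the ring of five reacting atoms at the saddle point: C2, N5, O9, C4 and C6. Let us put the whole step on the board: `FC(F)(F)c1cccc([C:2]#[N+:5][O-:9])c1.[CH:6]#[CH:4]>>FC(F)(F)c1cccc(-[c:2]2[n:5][o:9][cH:4][cH:6]2)c1`. As drawn, from left to right, this step is a 1,3-dipolar cycloaddition of a nitrile oxide to an alkyne.

Now we read the left side. C2 carries the benzene ring, and the trifluoromethyl group stands meta to it on that ring. C2 is triple-bonded to N5, N5 bears a formal positive charge, and O9 at the end of the chain bears a formal negative charge. The partner is the smallest alkyne: C6 and C4 share a triple bond, and each carries one hydrogen. On the right stands a five-membered ring that holds no formal charges. Two bonds form, C2-C6 and O9-C4. In the drawing, C2-N5 and C6-C4 are triple bonds on the left and ring bonds on the right.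

The saddle point and the minima on both sides are optimised at B3LYP-D3(BJ)/def2-SVP, and every other level here is a single point on those geometries. Three questions stand open. How high is the barrier at the geometry's own level? What does each of the other levels give for it? And what reaction energy comes with each?

What follows is electronic energy at B3LYP-D3(BJ)/def2-SVP in the gas phase, with each barrier counted from the separated molecules, wherever nothing else is named. For the climb to the saddle point, the calculation has a barrier that comes to 10.1 kcal/mol in electronic energy above the separated molecules at B3LYP-D3(BJ)/def2-SVP in the gas phase. Across the step from left to right we find a -83.5 kcal/mol reaction energy in electronic energy between the separate, relaxed molecules of the two sides at B3LYP-D3(BJ)/def2-SVP in the gas phase.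

We take the basis set next and turn to B3LYP-D3(BJ)/6-31G(d). This single point yields a barrier that comes to 8.1 kcal/mol in electronic energy above the separated molecules at B3LYP-D3(BJ)/6-31G(d)//B3LYP-D3(BJ)/def2-SVP in the gas phase. For the whole step it has a -87.6 kcal/mol reaction energy in electronic energy between the separate, relaxed molecules of the two sides at B3LYP-D3(BJ)/6-31G(d)//B3LYP-D3(BJ)/def2-SVP in the gas phase. How far apart do the two barriers stand? From B3LYP-D3(BJ)/def2-SVP to B3LYP-D3(BJ)/6-31G(d)//B3LYP-D3(BJ)/def2-SVP the barrier, counted from the separated molecules, falls by 2.0 kcal/mol; both barriers are in electronic energy in the gas phase.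

That leaves the last single point, with a different functional and a different basis set. Here the saddle point stands at a barrier that comes to 15.7 kcal/mol in electronic energy above the separated molecules at M06-2X/6-311+G(d,p)//B3LYP-D3(BJ)/def2-SVP in the gas phase. Across the step we read a -83.2 kcal/mol reaction energy in electronic energy between the separate, relaxed molecules of the two sides at M06-2X/6-311+G(d,p)//B3LYP-D3(BJ)/def2-SVP in the gas phase. And the distance from the barrier we began with? From B3LYP-D3(BJ)/def2-SVP to M06-2X/6-311+G(d,p)//B3LYP-D3(BJ)/def2-SVP the barrier, counted from the separated molecules, rises by 5.6 kcal/mol; both barriers are in electronic energy in the gas phase.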